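Start with the drawing. The molecule `N#C[C@@H:1]1[C:8](=O)[CH:4]=[C:3]1C(=O)C(F)(F)F` is a four-membered ring, and you should walk round it atom by atom. C1 carries the cyano group and one hydrogen. Its neighbour C8 is the ring carbonyl carbon. C4 bears a single hydrogen, and C3 carries the trifluoroacetyl group. The ring double bond lies between C3 and C4.

What can this ring do? Here is one way out: `N#C[C@@H:1]1[C:8](=O)[CH:4]=[C:3]1C(=O)C(F)(F)F>>N#C/[CH:1]=[C:3](\C(=O)C(F)(F)F)[CH:4]=[C:8]=O`. Here is the other: `N#C[C@@H:1]1[C:8](=O)[CH:4]=[C:3]1C(=O)C(F)(F)F>>N#C/[CH:1]=[C:3](/C(=O)C(F)(F)F)[CH:4]=[C:8]=O`. Compare the two and you see the same changes in both. C8-C1 breaks. C4-C3 drops to a single bond, C3-C1 rises to a double bond, and C8-C4 rises to a double bond, leaving a ketene at C8.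

Where do the paths part, if the bonds are the same? They part at the new alkene between C1 and C3. On the Z-alkene path the cyano group ends up on the same side of that double bond as the trifluoroacetyl group. On the E-alkene path it ends up on the same side as C4.

What would you expect from the structures alone? The forecaster reasoned that the two paths would differ only in the sense of rotation at C1. It reasoned that the cyano group would turn inward toward the forming ketene on the E-alkene path. It thought that the same group would turn outward toward the trifluoroacetyl group on the Z-alkene path. The forecaster argued that an inward-turning acceptor would gain from overlap with the breaking bond and the emerging ketene. It judged that the slender cyano group would turn inward with ease. The forecaster thought that two polar groups side by side would repel each other on the outward path. The forecaster expected that the E-alkene path would have the lower barrier. It guessed a size for the gap as well.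

Now the energies: the level is ωB97M-V/def2-TZVP//B3LYP-D3(BJ)/def2-SVP in the gas phase and the energies are given in electronic energy, unless something else is named; a barrier is counted from the reactant at its lowest located minimum. The blind forecast that the E-alkene path would have the lower barrier does not hold: the barrier in electronic energy above the reactant at its lowest located minimum at ωB97M-V/def2-TZVP//B3LYP-D3(BJ)/def2-SVP in the gas phase on the Z-alkene path, 23.7 kcal/mol, is lower than that on the E-alkene path, 24.9 kcal/mol. On the size of the gap, the blind forecast of 1.5 kcal/mol for the gap by which the E-alkene path would lie below the other, both barriers taken in electronic energy above the reactant at its lowest located minimum at ωB97M-V/def2-TZVP//B3LYP-D3(BJ)/def2-SVP in the gas phase, came out 2.7 kcal/mol too large.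

Set the two paths side by side: the Z-alkene path is favoured over the E-alkene path, of the paths computed. What separation does the calculation leave between them? The barrier in electronic energy above the reactant at its lowest located minimum at ωB97M-V/def2-TZVP//B3LYP-D3(BJ)/def2-SVP in the gas phase of the Z-alkene path lies 1.2 kcal/mol below that of the E-alkene path.

Now walk each path to its transition state. How far has the breaking bond come there? For that you need a scale: bond orders are Wiberg bond orders in the IAO basis, at B3LYP-D3(BJ)/def2-SVP. Take C8-C1 on both paths: the share of its change in bond order that C8-C1 has made at the E-alkene transition state, 58%, and that at the Z-alkene transition state, 57%, are about the same. And where along the path do the two saddle points stand? The transition state is central in both paths.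

What about the far end of each path, the two products? The reaction energy in electronic energy between the separate, relaxed molecules of the two sides at ωB97M-V/def2-TZVP//B3LYP-D3(BJ)/def2-SVP in the gas phase on the Z-alkene path, -3.4 kcal/mol, is higher than that on the E-alkene path, -9.4 kcal/mol.

Does the gap between the barriers hang on the method? Look at the method that gave you the geometries, which has barriers of its own: the barrier in electronic energy above the reactant at its lowest located minimum at B3LYP-D3(BJ)/def2-SVP in the gas phase on the Z-alkene path, 18.9 kcal/mol, is lower than that on the E-alkene path, 21.4 kcal/mol.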